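`[CH:2]#[N+:1][NH-:5].c1csc([C:3]#[CH:9])c1`

On C3 of the alkyne `[CH:9]#[C:3]c1cccs1` sits the thiophene ring, attached through the ring carbon next to sulfur; C9, the other alkyne carbon, carries only a hydrogen. C3 and C9 are joined by a triple bond. In the partner `[CH:2]#[N+:1][NH-:5]` the atoms form a chain of three: C2 carries a hydrogen and is joined by a triple bond to N1, which bears the positive formal charge, and N1 is bonded to N5, which carries a hydrogen and the negative formal charge. The drawn product `c1csc(-[c:3]2[cH:2][n:1][nH:5][cH:9]2)c1` has no formal charges and holds a new ring of five atoms, two of them nitrogen. In this ring N1 and N5 are neighbours, and the hydrogen stays on N5. C2 stands next to N1, C9 stands next to N5, and C3 lies between C2 and C9 and keeps the thienyl group. Two bonds form, C2-C3 and N5-C9, so the thienyl-bearing carbon is joined to the carbon end of the chain and the terminal alkyne carbon to the nitrogen end. C2-N1 and C3-C9, drawn as triple bonds on the left, stand as ring bonds on the right.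

As drawn, from left to right, this step is a 1,3-dipolar cycloaddition of a nitrile imine to an alkyne.

The structures leave several matters open. Where on the path does the transition state lie? How high is the barrier? Do the two new bonds change together or one after the other? How much energy separates the two ends of the path?

For the numbers below, the level is B3LYP-D3(BJ)/def2-SVP in the gas phase and the energies are given in electronic energy, unless something else is named; a barrier is counted from the complex of the two partners. Likewise, the bond orders are of Wiberg's kind, in the IAO basis and the charges are IAO charges.

Where, then, is the saddle point? The transition state lies at 24% of the stretch of the path in which the bonds change. Judged by how far the bond changes have come, the transition state is early. How high does this saddle point stand? The calculation gives a barrier in electronic energy above the complex of the two partners at B3LYP-D3(BJ)/def2-SVP in the gas phase that comes to 11.6 kcal/mol, and beside it a barrier in electronic energy above the complex of the two partners at ωB97M-V/def2-TZVP//B3LYP-D3(BJ)/def2-SVP in the gas phase that comes to 13.0 kcal/mol.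

The atoms to look at along the path are the two pairs that the new bonds join, C2 with C3 and N5 with C9. What separates each pair in this part of the path? 25% into the stretch of the path in which the bonds change, the electronic energy at B3LYP-D3(BJ)/def2-SVP in the gas phase stands at 11.5 kcal/mol above the complex of the two partners; C2-C3 is 2.37 Å long (bond order 0.24), N5-C9 is 2.31 Å long (0.25).

Do the two new bonds change together or one after the other? At the saddle point, the computed structure offers a direct comparison: N5-C9 and C2-C3 are about equally far along at the transition state. Over the whole stretch, the computed profile of bond change has this form: along the path the bonds change in one stage. The midpoint of each bond gives the next comparison. C2-C3 is half changed at 51% of the stretch of the path in which the bonds change, and N5-C9 is half changed at 52% of that stretch.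

Then the same four atoms, C2, C3, N5 and C9, are again the place to look. 96% into the stretch of the path in which the bonds change, the electronic energy at B3LYP-D3(BJ)/def2-SVP in the gas phase stands at 85.9 kcal/mol below the complex of the two partners; C2-C3 is 1.51 Å long (bond order 1.18), N5-C9 is 1.46 Å long (1.18). At 96% of that stretch the path is not yet at its end: the energy there lies 17.8 kcal/mol above the minimum at the product end of the path. The step has a reaction energy of -103.7 kcal/mol in electronic energy between the minima at the two ends of the path at B3LYP-D3(BJ)/def2-SVP in the gas phase.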